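If I take this one saddle point to other levels of theory, how far does its barrier differ from level to level?

Let us start from the drawing: `C/[N:5]=[CH:9]/[CH-:6][N+:1]#[C:4]c1ccccc1Cl>>C[n:5]1[cH:9][cH:6][n:1][c:4]1-c1ccccc1Cl`. On the left, N5 carries a methyl group and is joined by a double bond to C9, which carries one hydrogen. C6, next to C9, carries one hydrogen and a formal negative charge. N1 has the formal positive charge and a triple bond to C4, and C4 carries a benzene ring with a chlorine on the carbon next to the point of attachment. Read along the chain and you meet C4, N1, C6, C9 and N5 in a row, with the methyl group at one end and the chlorine-bearing ring at the other. C4-N5 is the new bond. The right-hand structure has a five-membered ring. In that drawing, C9-N5 drops to a single bond, N1-C4 drops to a double bond and C6-C9 rises to a double bond.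

The step drawn here, read from left to right, is a ring closure of a C-imidoyl nitrile ylide to an imidazole.

The saddle point and the minima on both sides were optimised at B3LYP-D3(BJ)/def2-SVP in gas phase, and each other level is a single point on those geometries. How high is the barrier at the geometry's own level? What does each other level do to that number? And what of the reaction energy? One convention first: what follows is electronic energy at B3LYP-D3(BJ)/def2-SVP in the gas phase, with each barrier counted from the reactant at its lowest located minimum, wherever nothing else is named.

Take the shifts one at a time, beginning with the dispersion term: at B3LYP-D3(BJ)/def2-SVP, in electronic energy, the D3(BJ) dispersion term lowers the barrier, counted from the reactant at its lowest located minimum, by 1.3 kcal/mol. Now a different functional on the same basis set: going from B3LYP-D3(BJ)/def2-SVP to PBE0-D3(BJ)/def2-SVP//B3LYP-D3(BJ)/def2-SVP, in electronic energy in the gas phase, moves the barrier, counted from the reactant at its lowest located minimum, by 0.4 kcal/mol: the two values count as about the same. The next level changes the basis set as well: going from B3LYP-D3(BJ)/def2-SVP to M06-2X/def2-TZVP//B3LYP-D3(BJ)/def2-SVP, in electronic energy in the gas phase, moves the barrier, counted from the reactant at its lowest located minimum, by 0.1 kcal/mol: the two values count as about the same. One level remains: going from B3LYP-D3(BJ)/def2-SVP to ωB97X-D/def2-TZVP//B3LYP-D3(BJ)/def2-SVP, in electronic energy in the gas phase, moves the barrier, counted from the reactant at its lowest located minimum, by 0.7 kcal/mol: the two values count as about the same.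

Now for the barriers themselves, in the same order. The step starts with a barrier of 2.3 kcal/mol at B3LYP-D3(BJ)/def2-SVP in the gas phase, in electronic energy, above the reactant at its lowest located minimum. Beside it stands a barrier of 3.6 kcal/mol at B3LYP/def2-SVP//B3LYP-D3(BJ)/def2-SVP in the gas phase, in electronic energy, above the reactant at its lowest located minimum. Then comes a barrier of 1.9 kcal/mol at PBE0-D3(BJ)/def2-SVP//B3LYP-D3(BJ)/def2-SVP in the gas phase, in electronic energy, above the reactant at its lowest located minimum. Next is a barrier of 2.4 kcal/mol at M06-2X/def2-TZVP//B3LYP-D3(BJ)/def2-SVP in the gas phase, in electronic energy, above the reactant at its lowest located minimum. The series closes with a barrier of 3.0 kcal/mol at ωB97X-D/def2-TZVP//B3LYP-D3(BJ)/def2-SVP in the gas phase, in electronic energy, above the reactant at its lowest located minimum.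

What about the other end of the path, where the ring stands complete? The calculation comes to a -57.7 kcal/mol reaction energy at B3LYP-D3(BJ)/def2-SVP in the gas phase, in electronic energy, between the reactant and the product, each at its lowest located minimum. Beside that stands a -54.4 kcal/mol reaction energy at B3LYP/def2-SVP//B3LYP-D3(BJ)/def2-SVP in the gas phase, in electronic energy, between the reactant and the product, each at its lowest located minimum. Then comes a -65.0 kcal/mol reaction energy at PBE0-D3(BJ)/def2-SVP//B3LYP-D3(BJ)/def2-SVP in the gas phase, in electronic energy, between the reactant and the product, each at its lowest located minimum. Next is a -64.3 kcal/mol reaction energy at M06-2X/def2-TZVP//B3LYP-D3(BJ)/def2-SVP in the gas phase, in electronic energy, between the reactant and the product, each at its lowest located minimum. The series closes with a -64.2 kcal/mol reaction energy at ωB97X-D/def2-TZVP//B3LYP-D3(BJ)/def2-SVP in the gas phase, in electronic energy, between the reactant and the product, each at its lowest located minimum.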